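How high is the barrier for `C[C:6]1=[C:11](C#N)[C@H:10]2[CH2:9][CH2:7][C@@H:3]1[C:5](Cl)=[CH:8]2>>C[c:6]1[cH:3][c:5](Cl)[cH:8][cH:10][c:11]1C#N.[CH2:7]=[CH2:9]`, and what does its transition state look like?

Start with what a forecaster could see: the structures, the two bonds that break, the level and the medium. It saw no number of the calculation, so every energy, length and bond order stayed hidden from it.

Read the reactant as drawn. A six-membered ring runs through C3, C5, C8, C10, C11 and C6, with drawn double bonds at C6-C11 and C5-C8. C6 carries a methyl group, C11 a cyano group and C5 a chlorine atom. C3 and C10 are the bridgeheads, and a two-carbon bridge spans them: C3-C7 ties one end to C7, C10-C9 ties the other to C9, and C7-C9 links the bridge itself. When C3-C7 and C10-C9 break, C7-C9 rises to a double bond and leaves as `C=C`, while the six ring carbons remain as `Cc1cc(Cl)ccc1C#N`.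

The step drawn here, read from left to right, is a retro-Diels-Alder loss of an alkene from a bicyclooctadiene to an arene.

The forecaster expected one concerted event, with both bridge bonds stretched to a similar extent. It reasoned that the cyano group next to C10 should help that end slightly. C10-C9 should therefore run a little ahead of C3-C7 and be a little longer at the transition state, with both lengths expected close together. The forecaster argued that the bonds must stretch well before the new ring gains its stabilisation. It reasoned that the cyano group and the growing stabilisation of the ring should lower the barrier somewhat, while the methyl group and the chlorine should be nearly neutral. A strongly exothermic step was expected, with two single bonds traded for a new double bond and an arene ring. The forecaster concluded that the transition state should look like the bicyclic reactant and count as early.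

Now to the calculation, and to one convention: unless the sentence names something else, read every energy as electronic energy at ωB97X-D/def2-SVP on geometries from B3LYP-D3(BJ)/def2-SVP in the gas phase and every barrier as measured from the minimum at the reactant end of the path. The transition state carries a single imaginary frequency of 542i cm-1, and the path runs in one stage.

How high is the climb? The calculation arrives at a barrier that comes to 40.3 kcal/mol above the minimum at the reactant end of the path, in electronic energy at ωB97X-D/def2-SVP//B3LYP-D3(BJ)/def2-SVP in the gas phase. The blind forecast of 33.0 kcal/mol for the barrier in electronic energy above the minimum at the reactant end of the path at ωB97X-D/def2-SVP//B3LYP-D3(BJ)/def2-SVP in the gas phase came out 7.3 kcal/mol too low. The full step carries a reaction energy of 6.1 kcal/mol between the minima at the two ends of the path, in electronic energy at ωB97X-D/def2-SVP//B3LYP-D3(BJ)/def2-SVP in the gas phase. The forecast of a strongly exothermic step does not hold at this level: between those minima the step is uphill.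

Now the bridge bonds. They start from C10-C9 at 1.57 Å at the reactant end of the path and C3-C7 at 1.57 Å. The stretched structure then has C10-C9 at 2.11 Å at the transition state. The forecast of 2.26 Å for C10-C9 came out 0.15 Å too long, which counts as a hit. In the same structure the calculation finds C3-C7 at 2.12 Å. The forecast of 2.20 Å for C3-C7 came out 0.08 Å too long, which counts as a hit.

To follow the bonding, the charges are IAO charges and the bond orders are of Wiberg's kind, in the IAO basis, at B3LYP-D3(BJ)/def2-SVP. The two bridge bonds show a C10-C9 bond order of 0.47 at the transition state and a C3-C7 bond order of 0.45. In the ring, the drawn double bonds stand at a C8-C5 bond order of 1.60 and a C6-C11 bond order of 1.52. The bridge link shows a C7-C9 bond order of 1.44. Along the path C3-C7 and C10-C9 change together, with a synchronicity of 0.99 at the transition state. C10-C9 has covered 51% of the way to its product bond order at the transition state, and C3-C7 has covered 52% of the way to its product bond order. The two breaking bonds have made 52% of their change in bond order on average.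

As for the position of the transition state on the path, the blind forecast that the transition state would be early does not hold: this is a central transition state.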